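Two bonds have to be made in `CS(=O)(=O)[N:3]=[N+:6]=[N-:4].CC/[CH:1]=[CH:2]\C>>CC[C@H:1]1[N:4]=[N:6][N:3](S(C)(=O)=O)[C@H:2]1C`: N3-C2 forms and N4-C1 forms. Nothing on the drawing has to break outright: C2-C1 drops to a single bond, and N3-N6 drops to a single bond. The atoms C1, C2, N3, N6 and N4 make up a ring of five atoms in the drawn product. The step drawn here, read from left to right, is a 1,3-dipolar cycloaddition of an azide to an alkene.

A sceptic wants two things settled before trusting any figure. How high is the saddle point between these two ends? And when somebody quotes "the barrier", which quantity is meant, and counted from where? What follows is electronic energy at ωB97M-V/def2-TZVP on geometries from B3LYP-D3(BJ)/def2-SVP in the gas phase, with each barrier counted from the separated molecules, wherever nothing else is named. The saddle point carries a barrier of 17.9 kcal/mol at ωB97M-V/def2-TZVP//B3LYP-D3(BJ)/def2-SVP in the gas phase, in electronic energy, above the separated molecules.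

Is that bare figure all one has to know? What happens once zero-point energy enters? The calculation then has a barrier of 19.0 kcal/mol at ωB97M-V/def2-TZVP//B3LYP-D3(BJ)/def2-SVP in the gas phase, in electronic energy with zero-point energy, above the separated molecules. Going from electronic energy to electronic energy with zero-point energy at B3LYP-D3(BJ)/def2-SVP in the gas phase raises the barrier, counted from the separated molecules, by 1.1 kcal/mol.

The enthalpy of activation is the difference in enthalpy between the saddle point and the separated molecules, the heat taken up at constant pressure on going from one to the other. For this saddle point that quantity comes to a barrier of 18.4 kcal/mol at ωB97M-V/def2-TZVP//B3LYP-D3(BJ)/def2-SVP in the gas phase, in enthalpy, above the separated molecules. Going from electronic energy to enthalpy at B3LYP-D3(BJ)/def2-SVP in the gas phase moves the barrier, counted from the separated molecules, by 0.5 kcal/mol: the two values count as about the same.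

Free energy is the next test, and it asks for two further choices: how the low modes are treated and which standard state applies. The plain harmonic treatment yields a barrier of 32.6 kcal/mol at ωB97M-V/def2-TZVP//B3LYP-D3(BJ)/def2-SVP in the gas phase, in free energy (harmonic, 1 atm), above the separated molecules. Going from electronic energy to free energy (harmonic, 1 atm) at B3LYP-D3(BJ)/def2-SVP in the gas phase raises the barrier, counted from the separated molecules, by 14.7 kcal/mol. What does the treatment of the low modes do? Here the calculation has a barrier of 32.9 kcal/mol at ωB97M-V/def2-TZVP//B3LYP-D3(BJ)/def2-SVP in the gas phase, in free energy (low modes after Grimme, 1 atm), above the separated molecules. And the standard state? The other choice brings a barrier of 30.7 kcal/mol at ωB97M-V/def2-TZVP//B3LYP-D3(BJ)/def2-SVP in the gas phase, in free energy (harmonic, 1 M), above the separated molecules, beside a barrier of 31.0 kcal/mol at ωB97M-V/def2-TZVP//B3LYP-D3(BJ)/def2-SVP in the gas phase, in free energy (low modes after Grimme, 1 M), above the separated molecules.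

All of that rests on one level. What do other levels give on the very same geometries? With the saddle point and the minima on both sides kept as optimised at B3LYP-D3(BJ)/def2-SVP, the barrier in electronic energy above the separated molecules in the gas phase comes to 10.6 kcal/mol at B3LYP-D3(BJ)/def2-SVP, 18.6 kcal/mol at B3LYP/6-31G(d), 14.8 kcal/mol at M06-2X/6-31G(d), 16.1 kcal/mol at ωB97X-D/6-311+G(d,p) and 17.9 kcal/mol at ωB97M-V/def2-TZVP. How far does each one stand from the geometry's own level? To begin with, going from B3LYP-D3(BJ)/def2-SVP to B3LYP/6-31G(d)//B3LYP-D3(BJ)/def2-SVP, in electronic energy in the gas phase, raises the barrier, counted from the separated molecules, by 8.0 kcal/mol. Next, going from B3LYP-D3(BJ)/def2-SVP to M06-2X/6-31G(d)//B3LYP-D3(BJ)/def2-SVP, in electronic energy in the gas phase, raises the barrier, counted from the separated molecules, by 4.2 kcal/mol. Then, going from B3LYP-D3(BJ)/def2-SVP to ωB97X-D/6-311+G(d,p)//B3LYP-D3(BJ)/def2-SVP, in electronic energy in the gas phase, raises the barrier, counted from the separated molecules, by 5.5 kcal/mol.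

Where does the step lead? The step shows a reaction energy of -22.4 kcal/mol at B3LYP-D3(BJ)/def2-SVP in the gas phase, in electronic energy, between the minima at the two ends of the path. The path ends with a reaction energy of -27.9 kcal/mol at ωB97M-V/def2-TZVP//B3LYP-D3(BJ)/def2-SVP in the gas phase, in electronic energy, between the minima at the two ends of the path.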